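A: Start with the drawing, `C[N:4]1C[C:2](O)=[CH:5]O[C:8]1=O`. It is a six-membered ring. N4 carries a methyl group and is bonded to the carbonyl carbon C8 and to a ring methylene. That methylene leads to C2, which bears a hydroxyl group. C2 is doubly bonded to C5, and C5 carries a hydrogen and the ring oxygen that runs back to C8.

B: And the product?

A: `C[N:4]1C[C@@:2]1(O)[C@H:5]1O[C:8]1=O`. Two three-membered rings joined through C2 and C5. One holds N4, the methylene and C2. The other holds C5, the ring oxygen and C8, which keeps its carbonyl oxygen.

B: Then the changes can be read off. C8-C5 forms. N4-C2 forms. N4-C8 breaks. C2-C5 drops to a single bond. The four reacting atoms make a four-membered ring at the saddle.

A: A forecaster who saw only these structures had a sequence in mind. The forecaster reasoned that C5 should be the nucleophilic end of the hydroxyl-bearing double bond. It reasoned that C8 would turn acylium-like as its bond to nitrogen lengthened, so that C8 should find C5 at the outset. The forecaster thought that C2 would accept the nitrogen lone pair only once the double bond had been consumed.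

B: What about the shape of the path and the place of the saddle?

A: The forecaster expected the nitrogen ring to close after the oxygen ring, and it expected that to give two stages through one saddle. The forecaster judged that both small rings would be unstable, so that the saddle should be late. The forecaster argued that cleaving an amide-type bond with nothing to compensate should cost well beyond ordinary pericyclic values.

B: Then follow the path. Conventions before anything else.

A: For the geometry, by bond order is meant the Wiberg bond order in the IAO basis. For the heights, energies are given in electronic energy at B3LYP-D3(BJ)/def2-SVP in the gas phase, unless something else is named, and a barrier is counted from the minimum at the reactant end of the path.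

B: Which contact is worth watching on the way up?

A: The one between C8 and C5, set against the two bonds at N4: at 27% of the stretch of the path in which the bonds change the electronic energy at B3LYP-D3(BJ)/def2-SVP in the gas phase is 78.8 kcal/mol above the minimum at the reactant end of the path, with C8-C5 at 1.69 Å (bond order 0.42), N4-C2 at 2.06 Å (0.11), N4-C8 at 1.56 Å (0.84).

B: Where does the saddle lie?

A: The calculation puts it here: the transition state lies at 49% of the stretch of the path in which the bonds change.

B: How high is it?

A: The calculation gives a 93.0 kcal/mol barrier in electronic energy above the minimum at the reactant end of the path at B3LYP-D3(BJ)/def2-SVP in the gas phase. On the same geometries it gives an 89.8 kcal/mol barrier in electronic energy above the minimum at the reactant end of the path at ωB97M-V/def2-TZVP//B3LYP-D3(BJ)/def2-SVP in the gas phase.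

B: So, on the height?

A: The blind forecast of 60.0 kcal/mol for the barrier in electronic energy above the minimum at the reactant end of the path at B3LYP-D3(BJ)/def2-SVP in the gas phase came out 33.0 kcal/mol too low.

B: Beyond the saddle, look at the nitrogen ring and at what is left of the old bond to the carbonyl carbon.

A: The calculation shows that at 76% of the stretch of the path in which the bonds change the electronic energy at B3LYP-D3(BJ)/def2-SVP in the gas phase is 82.3 kcal/mol above the minimum at the reactant end of the path, with C8-C5 at 1.48 Å (bond order 0.87), N4-C2 at 1.55 Å (0.81), N4-C8 at 1.94 Å (0.31).

B: How do the two bonds at N4 relate?

A: Along the path N4-C2 and N4-C8 change together.

B: On the sequence of the two new bonds?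

A: The blind forecast that C8-C5 would change before N4-C2 along the path holds: along the path C8-C5 changes before N4-C2.

B: On the position of the saddle?

A: The forecast that the transition state would be late holds: judged by how far the bond changes have come, the transition state is late.

B: And on the shape of the path?

A: The forecast that the path would run in two stages does not hold: the path runs in one stage.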